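How does the barrier of this ring closure respond when the chain on the aldehyde carbon ends in a 3,5-difluorophenyl ring one carbon away, in place of a phenyl ring two carbons away?

Let us start with the drawing. The 3,5-difluorophenyl member runs as `Br[C:2]([CH:5]=[CH2:8])=[CH2:7].Fc1cc(F)cc(C[CH:1]=[O:4])c1>>Fc1cc(F)cc(C[C@@H:1]2[CH2:8][CH:5]=[C:2](Br)[CH2:7][O:4]2)c1`. On the left stands the diene `[CH2:8]=[CH:5][C:2](=[CH2:7])Br`: its ends are the methylene carbons C7 and C8, the bromine sits on C2 right next to C7, and C5 links C2 to C8. The aldehyde carbon C1 carries O4, one hydrogen and a methylene group, and that methylene is bonded directly to the fluorinated ring. Two bonds form, C8-C1 and C7-O4. C1-O4, C2-C7 and C5-C8 drop to single bonds, and C5-C2 rises to a double bond. The product `Fc1cc(F)cc(C[C@@H]2CC=C(Br)CO2)c1` holds a ring of six atoms, five carbons and one oxygen, with the bromine on its double bond.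

Now the other member, `Br[C:2]([CH:5]=[CH2:8])=[CH2:7].c1ccc(CC[CH:1]=[O:4])cc1>>Br[C:2]1=[CH:5][CH2:8][C@H:1](CCc2ccccc2)[O:4][CH2:7]1`. The diene is the same. C1 again carries a methylene group, but that methylene bears a second methylene, and then comes an unsubstituted phenyl ring. The atom next to C1 is a methylene in both members, and the change begins on the atom beyond it.

The forecaster reasoned that a difluorophenyl ring one carbon away from the carbonyl would pull density out of the carbon-oxygen double bond. It reasoned that this pull would make the transition state easier to reach. It reasoned that the phenyl of the benzyl member would be less withdrawing and one carbon further removed. The forecaster expected the 3,5-difluorophenyl member to have the lower barrier and guessed how wide the gap would be.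

Unless the sentence names something else, read every energy as electronic energy at ωB97M-V/def2-TZVP on geometries from B3LYP-D3(BJ)/def2-SVP in the gas phase and every barrier as measured from the separated molecules. The blind forecast that the 3,5-difluorophenyl member would have the lower barrier holds: the barrier in electronic energy above the separated molecules at ωB97M-V/def2-TZVP//B3LYP-D3(BJ)/def2-SVP in the gas phase for the benzyl member, 27.5 kcal/mol, is higher than that for the 3,5-difluorophenyl member, 25.4 kcal/mol. Concerning the width of the gap, the blind forecast of 1.5 kcal/mol for the gap by which the 3,5-difluorophenyl member would lie below the other, both barriers taken in electronic energy above the separated molecules at ωB97M-V/def2-TZVP//B3LYP-D3(BJ)/def2-SVP in the gas phase, came out 0.6 kcal/mol too small, which counts as a hit. Going from one member to the other, the barrier in electronic energy above the separated molecules at ωB97M-V/def2-TZVP//B3LYP-D3(BJ)/def2-SVP in the gas phase of the 3,5-difluorophenyl member lies 2.1 kcal/mol below that of the benzyl member.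

Now look at each transition state, where the reacting atoms form a ring of six atoms on the exo path. The change lies on the side of C1. The next bond to ask about is C8-C1, the new bond to that carbon, and then comes C7-O4, the new bond to the oxygen. The bond orders are of Wiberg's kind, in the IAO basis, at B3LYP-D3(BJ)/def2-SVP. With both bonds in view, the two members are about the same in the C8-C1 distance, the C7-O4 distance, the share of its change in bond order that C8-C1 has made and the share of its change in bond order that C7-O4 has made, all at the transition state. Along the path, the transition state is central in both members.

At the end of the step stand the two ring products, and there the reaction energy in electronic energy between the separate, relaxed molecules of the two sides at ωB97M-V/def2-TZVP//B3LYP-D3(BJ)/def2-SVP in the gas phase for the benzyl member, -29.7 kcal/mol, and that for the 3,5-difluorophenyl member, -30.2 kcal/mol, are about the same. Last comes the pair from the method that supplied the geometries, where the barrier in electronic energy above the separated molecules at B3LYP-D3(BJ)/def2-SVP in the gas phase for the 3,5-difluorophenyl member, 19.3 kcal/mol, is lower than that for the benzyl member, 21.8 kcal/mol.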